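Which bonds have to be made and broken in `C[C:5]#[N+:6][C-:7](F)[CH:3]=[CH2:9]>>C[C:5]1=[N:6][C:7](F)=[CH:3][CH2:9]1`? As drawn, from left to right, this step is a 1,5-electrocyclisation of a C-vinyl nitrile ylide. Start with the one new connection between atoms: C5-C9 forms. What has to break? In the drawings, no connection between two atoms is lost; the other changes are changes of bond order. C3-C9 drops to a single bond, and C7-C3 rises to a double bond.

Now look at the reactant, atom by atom. It is an open chain of five atoms in the order C5, N6, C7, C3, C9, with a methyl group hanging from C5 at one end. C5 is tied to N6 by a triple bond, and N6 bears the formal positive charge. C7 bears the formal negative charge and carries the fluorine atom, and it links N6 to C3. C3 carries one hydrogen atom. C9, at the other end of the chain, is a methylene end with two hydrogen atoms, joined to C3 by a double bond.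

Which atoms meet, then? The two ends of the chain, C5 and C9, so the new bond closes a ring. Do any groups change their atoms? The drawings say they do not: the methyl group, the fluorine atom and every hydrogen atom stay where they are.

What is new in the product? It has a ring of five atoms, four carbons and N6, and it carries no formal charges. C5 now bears a double bond to N6 in place of the triple bond, along with its methyl group and the new link to C9, while C7 keeps its fluorine atom and now bears a double bond within the ring.

Counted from the reactant at its lowest located minimum; in this class one molecule passes through the saddle point; all at B3LYP-D3(BJ)/def2-SVP, geometries and harmonic frequencies too, as an ideal gas at 298.15 K and 1 atm. From electronic to Gibbs free energy a barrier adds three changes: zero-point energy, thermal enthalpy, and entropy times minus the temperature. This reaction's barrier: 11.6 kcal/mol in electronic energy, 12.5 kcal/mol in free energy; the correction is +0.9 kcal/mol. By itself the entropy term is +2.0 kcal/mol: on one molecule's way to the saddle point, translation and nearly all rotation stay as they were. Over 66 counted reactions of the class: a median of +0.7 kcal/mol, -0.2 kcal/mol to +1.0 kcal/mol for four in five; here it lies inside that range. A margin of 0.9 kcal/mol around the electronic barrier plus 0.7 kcal/mol took in at least four in five of these reactions: keep it for a further reaction. Here: 12.3 kcal/mol by the sum, 12.5 kcal/mol by the calculation: 0.2 kcal/mol apart, inside the margin.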